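Let us put the step on the board: `FC(F)(F)c1cccc([C@H:4]([CH:7]=[CH2:9])[O:2][C:1](C(F)(F)F)=[NH:6])c1>>FC(F)(F)c1cccc(/[CH:4]=[CH:7]\[CH2:9][NH:6][C:1](C(F)(F)F)=[O:2])c1`. Besides its hydrogen, C4 carries the aryl ring with its trifluoromethyl group in the meta position, the vinyl group C7-C9, and O2. C1, next door to O2, bears a second trifluoromethyl group and a double bond to N6. N6 carries one hydrogen, and C9 is a methylene end.

As drawn, from left to right, this step is a [3,3]-sigmatropic rearrangement of an allylic imidate to an amide (the Overman type).

As drawn, N6-C9 forms and O2-C4 breaks. In the same step C7-C9 drops to a single bond and C4-C7 rises to a double bond, while N6-C1 drops to a single bond and C1-O2 rises to a double bond. The atoms C4, O2, C1, N6, C9 and C7 make a ring of six, and the path we follow is the chair.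

What would one anticipate from these drawings alone? The forecaster reasoned that the aryl group on C4 should stabilise a positive charge developing at that carbon. It reasoned too that the trifluoromethyl group on C1 should make N6 less nucleophilic. O2-C4 would then change before N6-C9. The forecaster pictured the transition state roughly midway between the two ends, since the pi bonds should shift along with the heavy atoms. It also expected one continuous stage, with a single transition state and no intermediate. The forecaster argued that the aryl group on C4 and the electron-poor N6 should keep the barrier down, and it guessed a figure for the chair path.

Now we walk the path from the reactant end. For what comes next, unless the sentence names something else, read every energy as electronic energy at B3LYP-D3(BJ)/def2-SVP in the gas phase and every barrier as measured from the minimum at the reactant end of the path. Bond orders are Wiberg bond orders in the IAO basis.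

We keep our eyes on N6-C9 and O2-C4. In the calculation, the point at 3% of the stretch of the path in which the bonds change has an electronic energy at B3LYP-D3(BJ)/def2-SVP in the gas phase of 17.7 kcal/mol above the minimum at the reactant end of the path, with 2.65 Å for N6-C9 (bond order 0.03), 1.55 Å for O2-C4 (0.79).

Where does the transition state lie? The transition state comes at 42% of the stretch of the path in which the bonds change. The blind forecast that the transition state would be central holds: at the transition state the two forming and breaking bonds stand, on average, at 44% of their change in bond order; under 40% counts as early and over 60% as late, so it is central; the per cent of the stretch measures something else, the place on the way. On the computed path we return to N6-C9 and O2-C4: the point at 42% of the stretch of the path in which the bonds change has an electronic energy at B3LYP-D3(BJ)/def2-SVP in the gas phase of 28.7 kcal/mol above the minimum at the reactant end of the path, with 2.31 Å for N6-C9 (bond order 0.24), 2.04 Å for O2-C4 (0.32).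

Do N6-C9 and O2-C4 change together, or one after the other? O2-C4 is further along than N6-C9 at the transition state. O2-C4 has made half of its change by 32% of the stretch of the path in which the bonds change, and N6-C9 has made half of its change by 62% of that stretch. On the sequence, the blind forecast that O2-C4 would change before N6-C9 along the path holds: along the path N6-C9 lags behind O2-C4. As for the number of stages, the forecast that the path would run in one stage holds: the path runs in one stage.

How high is that saddle point? The calculation gives a barrier of 35.7 kcal/mol at ωB97M-V/def2-TZVP//B3LYP-D3(BJ)/def2-SVP in the gas phase, in electronic energy, above the minimum at the reactant end of the path, beside a barrier of 28.7 kcal/mol at B3LYP-D3(BJ)/def2-SVP in the gas phase, in electronic energy, above the minimum at the reactant end of the path. The blind forecast of 25.0 kcal/mol for the barrier in electronic energy above the minimum at the reactant end of the path at B3LYP-D3(BJ)/def2-SVP in the gas phase turned out 3.7 kcal/mol too low.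

The point at 42% of the stretch of the path in which the bonds change is not the path's end: its energy stands 51.7 kcal/mol above the minimum at the product end of the path. The step has a -23.0 kcal/mol reaction energy at B3LYP-D3(BJ)/def2-SVP in the gas phase, in electronic energy, between the minima at the two ends of the path.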